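The step as drawn is `n1c2ccccc2c(Cc2ccccc2)c(N)[c:6]1[O-:4].[CH3:2][Br:1]>>[c:6]1(nc2ccccc2c(c1N)Cc1ccccc1)[O:4][CH3:2].[Br-:1]`. On the left, O4 bears the formal negative charge and sits on C6, a ring carbon whose neighbours are the ring nitrogen and the carbon bearing the amino group. The next ring carbon along carries the benzyl group. In the other partner, C2 is a methyl carbon bonded to Br1. On the right, O4 is bonded to C2, and Br1 stands alone as bromide with the negative charge. One bond forms, O4-C2, and one breaks, C2-Br1. The step is an SN2 attack on an alkyl halide by an aryloxide.

The drawn structures leave the energy open. How high is the saddle point between these two sides? Which kind of energy is being quoted, and from which zero is it counted? For everything quoted next, barriers start from the isolated molecules, as gas-phase electronic energy, except where stated. OrbMol v2 (a neural network potential) supplied energies and geometries. The saddle point of the exchange at C2 shows a barrier that comes to 2.9 kcal/mol above the separated molecules, in electronic energy. The barrier rests on one starting conformer.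

The next kind of energy to consider is free energy, quoted with a particular handling of soft vibrations. In the treatment after Grimme, the entropy of each vibration lies between that of a harmonic oscillator and that of a free rotor, the softer the vibration, the closer to the rotor, while zero-point energy and enthalpy stay harmonic. The same saddle point then shows a barrier that comes to 14.6 kcal/mol above the isolated molecules, in free energy (298 K and 1 atm, low modes treated after Grimme). On the scale of free energy, the barrier counted from the isolated molecules stands 11.7 kcal/mol higher than in electronic energy.

From where, then, is the barrier counted? For two partners, the count has two possible zeros. The electronic barrier is 10.9 kcal/mol higher from the complex of both partners than from the isolated molecules. The electronic figure on this second zero is a barrier that comes to 13.8 kcal/mol above the complex of both partners, in electronic energy. Its free-energy counterpart is a barrier that comes to 14.7 kcal/mol above the complex of both partners, in free energy. The potential aims to copy ωB97M-V in def2-TZVPD.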